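`O=[C:1]1[O:6][C@@H:11]2[CH:7]=[CH:5][C@@:4]1(F)[CH:8]=[C:9]2c1ccco1>>O=[C:1]=[O:6].F[c:4]1[cH:5][cH:7][cH:11][c:9](-c2ccco2)[cH:8]1`

`CC(C)(C)[C:9]1=[CH:8][C@:4]2(F)[C:1](=O)[O:6][C@H:11]1[CH:7]=[CH:5]2>>O=[C:1]=[O:6].CC(C)(C)[c:9]1[cH:11][cH:7][cH:5][c:4](F)[cH:8]1`

The pair shown is made of two reactions of a single class: from left to right as drawn, a retro-Diels-Alder loss of carbon dioxide from the bicyclic adduct of a 2-pyrone and an alkyne each time.

Same in both: the left-hand side is one bicyclic lactone, the right-hand side two molecules, carbon dioxide and a substituted benzene ring. On the left, the lactone bridge, C1 with its carbonyl oxygen plus O6, spans the bridgeheads C4, which carries the fluorine, and C11. The other two bridges hold the double bonds C5-C7 and C8-C9. On the right, C1 and O6 sit in the carbon dioxide, and C4, C5, C7, C11, C9 and C8 make up the benzene ring.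

Gone on the right: C4-C1 and C11-O6, in both members. O6-C1 rises to a double bond. C4-C5, C4-C8, C7-C11 and C11-C9, single on the left, gain double-bond character as ring bonds of the benzene. C5-C7 and C8-C9, double on the left, are ring bonds of the benzene on the right.

The one change is the group on C9: a 2-furyl ring in the 2-furyl member, a tert-butyl group in the tert-butyl member. On the left, C9 is bonded to the bridgehead C11, so the group sits next to an atom that loses a bond; C8 lies between C9 and C4, the other such atom. On the right, the group stands on the ring carbon C9, flanked by C11 and C8, with C8 between it and C4.

The four reaction energies are computed at B3LYP-D3(BJ)/def2-SVP for the gas phase; lower means more negative or less positive, and a lower member is named only where the two differ by more than 1.0 kcal/mol; for both members the reaction energy is taken between the separate, relaxed molecules of the two sides, right-hand side less left-hand side; neither kind of energy has structures of its own: structures and harmonic frequencies are those of B3LYP-D3(BJ)/def2-SVP; the conditions behind a free energy are an ideal gas at 1 atm for each molecule, and 298.15 K; one molecule ends as two in both reactions: translation and rotation are gained at the cost of vibration, a gain of entropy that the free energy counts and the electronic energy does not.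

Taken in electronic energy, the reaction energy is -51.0 kcal/mol in the 2-furyl member's case and -48.9 kcal/mol in the tert-butyl member's; the difference comes to 2.1 kcal/mol, and the lower value belongs to the 2-furyl member.

The reaction energies in free energy are -64.3 kcal/mol (the 2-furyl member) and -62.1 kcal/mol (the tert-butyl member); the 2-furyl member's reaction energy is the lower of the two, by 2.2 kcal/mol.

On paper, the tert-butyl member's reaction forwards and the 2-furyl member's backwards add up to an exchange, whose energy is the tert-butyl member's reaction energy less the 2-furyl member's.

The shifts from electronic energy to free energy are -13.3 kcal/mol (the 2-furyl member) and -13.2 kcal/mol (the tert-butyl member); the difference between the two changes by 0.1 kcal/mol, from +2.1 kcal/mol to +2.2 kcal/mol.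

Within the class (326 counted pairs from 245 reactions), one reaction energy shifts by 13.4 kcal/mol and a pair's difference by 0.4 kcal/mol (median sizes); in eight pairs out of ten the difference changes by 0.8 kcal/mol at most; for the 247 pairs that can be ranked in electronic energy, the ranking in free energy is the same in 213, reversed in none and too close to call in 34; this pair was itself counted.

If the pair is a new one of this class, no correction is applied: the difference in electronic energy is taken over in free energy, and eight times out of ten that misses by 0.8 kcal/mol or less; in 213 of the 247 ranked pairs the lower member stays the same; for a single reaction energy the median shift is 13.4 kcal/mol, two times the difference's 0.4 kcal/mol or more; whether the harmonic treatment is right in itself, these counts do not say.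

Held against that rule, this pair's difference changes by 0.1 kcal/mol, within the rule's 0.8 kcal/mol; and the 2-furyl member keeps the lower reaction energy from electronic energy to free energy.

How often such an estimate holds was counted on some computed cases of the class; for further cases it may hold less often.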